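What happens at the reacting atoms of this step, how high is its barrier, and what does its transition state look like? The forecaster could see the structures, the bonds that change, the level, the medium and the question; it could see no number of the calculation.

The reaction as drawn is `[CH2:9]=[S+:6][O-:8].C/[CH:4]=[CH:5]\c1cccnc1>>C[C@@H:4]1[CH2:9][S:6][O:8][C@@H:5]1c1cccnc1`. The step drawn here, read from left to right, is a 1,3-dipolar cycloaddition of a sulfine (a thiocarbonyl oxide) to an alkene. Partner A is `[CH2:9]=[S+:6][O-:8]`, which bears S6, O8 and C9, and partner B is `C/[CH:4]=[CH:5]\c1cccnc1`, which bears C4 and C5. In the first molecule C9 is doubly bonded to S6, and S6 carries O8, with a formal plus charge on S6 and a formal minus charge on O8. In the second molecule C4 bears a methyl group and C5 bears the pyridyl group. Two bonds must form, C9-C4 and O8-C5, and they close a five-membered ring of C4, C5, O8, S6 and C9. C9-S6 drops to a single bond, and C4-C5 drops to a single bond.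

The forecaster thought of partner A as a three-atom dipole and of partner B as the two-atom partner. The forecaster reasoned that C9 would be the more reactive terminus because the negative charge sat mostly on oxygen and the carbon carried the larger orbital coefficient. The forecaster judged that C4 would be the carbon to accept bond formation early on partner B. It argued that the pyridyl group would withdraw electron density and conjugate with C5. The forecaster expected C9-C4 to be clearly shorter and more developed than O8-C5 at the transition state. It reasoned that O8-C5 would lag because oxygen was the less nucleophilic terminus, a premise that is probably mistaken, since in a sulfine the oxygen is usually taken as the nucleophilic end. It reasoned that a stabilised C5 in its partly bonded state would add to that lag. The forecaster assumed that partner A was a dipole of no strong activation. It argued that the internal disubstitution of partner B would weigh on the barrier as well. It pictured its two estimated lengths as a transition state of central position.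

Now the calculation. Unless something else is named, an energy here is an electronic energy at PBE0-D3(BJ)/def2-TZVP on geometries from B3LYP-D3(BJ)/def2-SVP in the gas phase, and a barrier is counted from the complex of the two partners. The saddle point of the step has a single imaginary frequency of 388i cm-1. The calculation gives a barrier of 20.4 kcal/mol in electronic energy above the complex of the two partners at PBE0-D3(BJ)/def2-TZVP//B3LYP-D3(BJ)/def2-SVP in the gas phase. The blind forecast of 22.0 kcal/mol for the barrier in electronic energy above the complex of the two partners at PBE0-D3(BJ)/def2-TZVP//B3LYP-D3(BJ)/def2-SVP in the gas phase was 1.6 kcal/mol too high, which counts as a hit. Beyond the saddle point the step closes with a reaction energy in electronic energy between the minima at the two ends of the path at PBE0-D3(BJ)/def2-TZVP//B3LYP-D3(BJ)/def2-SVP in the gas phase that comes to -29.3 kcal/mol.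

The optimised structure has C9-C4 measuring 2.12 Å at the transition state, and the forecast of 2.20 Å for C9-C4 was 0.08 Å too long, which counts as a hit. Across the other forming bond, the saddle point shows O8-C5 measuring 2.46 Å. The forecast of 2.42 Å for O8-C5 was 0.04 Å too short, which counts as a hit. The path ends with C9-C4 measuring 1.54 Å at the product end of the path and O8-C5 measuring 1.42 Å. C9-C4 makes up 83% of the stretching of the two forming bonds in the imaginary mode, and O8-C5 makes up 17% of the stretching of the two forming bonds in the imaginary mode.

Which way does charge move between the partners? The gap from the HOMO of partner A to the LUMO of partner B at B3LYP-D3(BJ)/def2-SVP, 6.1 eV, is larger than the gap from the HOMO of partner B to the LUMO of partner A at B3LYP-D3(BJ)/def2-SVP, 4.1 eV. The bond orders are of Wiberg's kind, in the IAO basis and the charges are IAO charges, at B3LYP-D3(BJ)/def2-SVP. Partner B has given up 0.10 e of charge at the transition state, and partner A has taken up 0.10 e of charge at the transition state.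

How far have the bonds come? The saddle point carries C9-C4 with a bond order of 0.44 at the transition state and O8-C5 with a bond order of 0.21. Beside them the ring of reacting atoms holds C9-S6 with a bond order of 1.32, C4-C5 with a bond order of 1.45 and S6-O8 with a bond order of 1.18. C9-C4 stands at 44% of its change in bond order, and O8-C5 stands at 21% of its change in bond order. The two forming bonds have made 32% of their change in bond order on average. The blind forecast that the transition state would be central does not hold: the transition state is early.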